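Two new bonds have to be made in `C/[C:5](C(=O)C(F)(F)F)=[S+:3]\[O-:7].CC[C:6]#[C:2]C>>CC[C:6]1=[C:2](C)[C@@:5](C)(C(=O)C(F)(F)F)[S:3][O:7]1`: C5-C2 and O7-C6. Nothing has to be broken outright as drawn. C5-S3 drops to a single bond, and C2-C6 goes from a triple bond to a double bond.

The step drawn here, read from left to right, is a 1,3-dipolar cycloaddition of a sulfine (a thiocarbonyl oxide) to an alkyne. This sulfine has two forms, and this step starts from the one with the larger group on carbon across from the oxygen; its barrier and reaction energy count from that form alone.

Now read the partners at the bench chemist's pace, atom by atom. In the sulfine, C5 carries a methyl group and a trifluoroacetyl group and is double-bonded to S3. S3 bears the positive formal charge and O7, attached to S3, bears the negative one. So C5, S3 and O7 form a chain with a carbon at one end and an oxygen at the other. The alkyne is unsymmetrical: C2 carries a methyl group and C6 an ethyl group. Each alkyne carbon gains one new single bond, C2 to carbon and C6 to oxygen. The carbon bearing the methyl group therefore ends up joined to the carbon bearing the trifluoroacetyl group.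

In the drawn product, the atoms C5, S3, O7, C6 and C2 make a five-membered ring, and the formal charges are gone. S3 sits between C5 and O7, and the pair C2 and C6 bridges the two ends of the old chain. C5 keeps its methyl and trifluoroacetyl groups and now has four single bonds, two of them to S3 and C2. The carbonyl group on C5 is drawn the same on both sides.

For what comes next, unless the sentence names something else, read every energy as electronic energy at B3LYP-D3(BJ)/def2-SVP in the gas phase and every barrier as measured from the complex of the two partners. Likewise, charges are IAO charges and bond orders are Wiberg bond orders in the IAO basis.

The atoms to watch on the way are C5 and C2, and O7 and C6. 25% of the way along the stretch of the path in which the bonds change, the electronic energy at B3LYP-D3(BJ)/def2-SVP in the gas phase lies 22.8 kcal/mol above the complex of the two partners; C5-C2 measures 2.38 Å (bond order 0.19), O7-C6 measures 2.29 Å (0.17).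

Where does the transition state lie? The transition state lies at 39% of the stretch of the path in which the bonds change. The calculation finds a barrier that comes to 25.0 kcal/mol above the complex of the two partners, in electronic energy at B3LYP-D3(BJ)/def2-SVP in the gas phase. Recomputing on the same structures gives a barrier that comes to 31.4 kcal/mol above the complex of the two partners, in electronic energy at ωB97M-V/def2-TZVP//B3LYP-D3(BJ)/def2-SVP in the gas phase.

How far have the two forming bonds come there? At the transition state the two forming bonds stand, on average, at 32% of their change in bond order; under 40% counts as early and over 60% as late, so it is early; the per cent of the stretch measures something else, the place on the way. The path has a single stage.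

Past the top, C5-C2 and O7-C6 are the bonds to read again. 96% of the way along the stretch of the path in which the bonds change, the electronic energy at B3LYP-D3(BJ)/def2-SVP in the gas phase lies 22.1 kcal/mol below the complex of the two partners; C5-C2 measures 1.62 Å (bond order 0.92), O7-C6 measures 1.48 Å (0.95). The point at 96% of that stretch is not the path's end: its energy stands 22.7 kcal/mol above the minimum at the product end of the path. The step as a whole carries a reaction energy of -44.8 kcal/mol between the minima at the two ends of the path, in electronic energy at B3LYP-D3(BJ)/def2-SVP in the gas phase. Oxidised sulfur needs a larger basis than def2-SVP. B3LYP-D3(BJ)/def2-SVP puts this step's reaction energy too low: on the same geometries ωB97M-V/def2-TZVP gives -40.9 kcal/mol.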